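`C[N+:7]([C-:5](c1ccccc1F)[CH:6]=[CH2:9])=[CH2:8]>>C[N:7]1[C:5](c2ccccc2F)=[CH:6][CH2:9][CH2:8]1`

`C[N+:7]([C-:5](c1ccncc1)[CH:6]=[CH2:9])=[CH2:8]>>C[N:7]1[C:5](c2ccncc2)=[CH:6][CH2:9][CH2:8]1`

Each of the two reactions drawn here, read from left to right, is a 1,5-electrocyclisation of a C-vinyl azomethine ylide.

A single group on C5 separates the two: the 2-fluorophenyl member carries a 2-fluorophenyl ring there, the 4-pyridyl member a 4-pyridyl ring, and every other atom is the same. In the 2-fluorophenyl member, the fluorine stands on the ring carbon next to the one bonded to C5. In the 4-pyridyl member, the ring nitrogen stands across the ring from the carbon bonded to C5. Both starting molecules are built alike. N7 carries a methyl group and a formal plus charge, and it is double-bonded to the methylene carbon C8. C5 carries the formal minus charge, is bonded to N7, and holds the aromatic ring and a vinyl group made up of C6 and C9. In both reactions C8-C9 forms, and no bond breaks as drawn. C5-C6 rises to a double bond, while N7-C8 and C6-C9 each drop to a single bond. The changed group therefore stands on an atom of that new double bond, two bonds away from each end of C8-C9. Each product is an uncharged five-membered ring of N7, C5, C6, C9 and C8, with the methyl group still on N7 and the aromatic ring still on C5.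

Each structure is the one optimised in the gas phase, with the solvent model added by a single-point calculation; every barrier below is an electronic energy at B3LYP-D3(BJ)/def2-SVP; which barrier is the lower is said only for gaps over 1.0 kcal/mol; both members' barriers are counted from the reactant at its lowest located minimum. In the gas phase the barrier is 12.0 kcal/mol for the 2-fluorophenyl member and 10.8 kcal/mol for the 4-pyridyl member; between the two lies a gap of 1.2 kcal/mol, the 4-pyridyl member being the lower. For the 2-fluorophenyl member the barrier in a conductor-like polarizable continuum model of toluene is 11.9 kcal/mol, for the 4-pyridyl member it is 11.0 kcal/mol: the two lie 0.9 kcal/mol apart, too close to call. Set against the gas phase, the conductor-like model of toluene moves the 2-fluorophenyl member's barrier by -0.1 kcal/mol and the 4-pyridyl member's by +0.2 kcal/mol; taken as the 4-pyridyl member's barrier less the 2-fluorophenyl member's, the gap is -1.2 kcal/mol in the gas phase and -0.9 kcal/mol in the conductor-like model of toluene, a move of 0.3 kcal/mol. With 141 pairs of 99 reactions of this class counted, the same change of medium moves a barrier by 0.2 kcal/mol in the median and a pair's gap by 0.2 kcal/mol, sizes without sign; eight of ten gaps move by 0.5 kcal/mol or less; among the 72 pairs with a called gap in the gas phase the order is the same in the conductor-like model of toluene for 62, the other way round for none and too close to call for 10; this pair is one of those counted. Should a further pair of this class come up, the gap in the conductor-like model of toluene is estimated as the gap in the gas phase, plus or minus 0.5 kcal/mol in eight cases of ten; a barrier by itself moves by 0.2 kcal/mol in the median, no further than a gap (0.2 kcal/mol); these numbers are on the change of medium alone, not on how true the continuum model is. Worked on this pair: a move of 0.3 kcal/mol, within the allowance of 0.5 kcal/mol; and the order that is called in the gas phase cannot be called in the conductor-like model of toluene.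

How often such an estimate holds was counted on some computed cases of the class; for further cases it may hold less often.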